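The reactant `[H]/N=[CH:3]/C[O:6][CH:2]=C` is an imine whose carbon, C3, carries the hydrogen H3 and a methylene group. That methylene group is bonded to the ether oxygen O6, and O6 is bonded to C2, the inner carbon of a vinyl group. The nitrogen of the imine bears one hydrogen and takes no part in the exchange of bonds.

The products are `[H]/N=[C:3]1\C[O:6]1` and `C=[CH2:2]`. Setting the two sides next to each other shows four changes. C2-H3 forms and C3-O6 forms. C3-H3 breaks and C2-O6 breaks. The new C3-O6 bond closes a ring of three atoms through the methylene carbon, with the imine double bond outside that ring. The vinyl group, once it has the former H3 on C2, is ethylene. The four reacting atoms H3, C3, O6 and C2 form a ring of four atoms at the transition state.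

What would one expect from the drawing alone? The forecaster reasoned that a hydrogen shift inside the same small ring in which a carbon-oxygen bond is traded should have poor orbital overlap. It reasoned that the imine nitrogen would give no help to C3, and that the three-membered product would be costly to make. The forecaster concluded that the barrier should be very high. On geometry, the forecaster mistook the vinyl ether bond for the weaker of the two carbon-oxygen bonds, though that bond is in fact the stronger, and it reasoned that the arrival of H3 on C2 should drive its cleavage. The forecaster therefore expected the breaking C2-O6 bond to be clearly stretched and to be the further advanced of the two. It expected the forming C3-O6 contact to be only partly made and somewhat shorter than the breaking one.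

How long are the four bonds at the saddle point? The calculated geometry has 1.18 Å for C2-H3 and 2.43 Å for C3-O6 and 1.60 Å for C3-H3 and 2.01 Å for C2-O6 at the transition state. On the breaking carbon-oxygen bond: the forecast of 2.05 Å for C2-O6 was 0.04 Å too long, which counts as a hit. On the forming one: the forecast of 1.95 Å for C3-O6 was 0.48 Å too short.

Lengths of different kinds of bond are awkward to set against each other, and bond orders serve here; the bond orders are of Wiberg's kind, in the IAO basis and the charges are IAO charges, at B3LYP-D3(BJ)/def2-SVP on the data set's geometries. For the hydrogen transfer the calculation gives C2-H3 with a bond order of 0.70 at the transition state and C3-H3 with a bond order of 0.24. In terms of progress, C2-H3 stands at 74% of its change in bond order, and C3-H3 stands at 75% of its change in bond order. C3-H3 and C2-H3 are about equally far along at the transition state. For the two bonds at oxygen, C2-O6 stands at 66% of its change in bond order at the transition state, and C3-O6 stands at 17% of its change in bond order. On these two bonds: the blind forecast that C2-O6 would be further along than C3-O6 at the transition state holds: at the transition state, C3-O6 is less advanced than C2-O6. The ring closure also stands apart from the hydrogen transfer: C2-H3 is further along than C3-O6 at the transition state. Where does the charge sit while O6 is held by neither carbon firmly? The calculation puts -0.51 e on O6 at the transition state and 0.18 e on C3. Over all four bonds, the four forming and breaking bonds have made 58% of their change in bond order on average, and the saddle point is central.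

The energies come next, and a convention is needed: unless something else is named, an energy here is an electronic energy at B3LYP-D3/TZVP in the gas phase, and a barrier is counted from the reactant as the data set optimised it on its own. The RGD1 data set reports no path followed from this saddle point at a DFT level; it assigned the saddle point to this reaction with a trained classifier; the energies, at B3LYP-D3/TZVP, are the set's own, and the bond orders and charges are ours, at B3LYP-D3(BJ)/def2-SVP on the set's geometries. The calculation gives a barrier of 81.9 kcal/mol in electronic energy at B3LYP-D3/TZVP in the gas phase (above the reactant as the data set optimised it on its own). On the height of the barrier: the blind forecast of 72.0 kcal/mol for the barrier in electronic energy at B3LYP-D3/TZVP in the gas phase (above the reactant as the data set optimised it on its own) was 9.9 kcal/mol too low. Comparing the two sides, the calculation gives a 29.6 kcal/mol reaction energy in electronic energy at B3LYP-D3/TZVP in the gas phase (between the molecules of the two sides, each as the data set optimised it on its own). For the back reaction, ethylene and the three-membered ring recombining, the calculation gives a reverse barrier in electronic energy at B3LYP-D3/TZVP in the gas phase (above the separate products, each as the data set optimised it on its own) that comes to 52.3 kcal/mol.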